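`O=S(=O)(c1ccccc1)[CH:5]=[N+:1]=[N-:8].C[C:3]#[CH:4]>>C[C:3]1=[CH:4][C@@H:5](S(=O)(=O)c2ccccc2)[N:1]=[N:8]1`

`O=S(=O)(c1ccccc1)[CH:5]=[N+:1]=[N-:8].CO[C:3]#[CH:4]>>CO[C:3]1=[CH:4][C@H:5](S(=O)(=O)c2ccccc2)[N:1]=[N:8]1`

The two reactions shown share their class: either one, taken from left to right as drawn, is a 1,3-dipolar cycloaddition of a diazo compound to an alkyne.

Both the methyl member and the methoxy member start from the same diazo compound, whose C5 carries a phenylsulfonyl group and one hydrogen and is joined to N1, with N8 at the end of the chain; N1 bears a formal positive charge and N8 a formal negative charge. Its partner on the left-hand side of each reaction is a terminal alkyne with a triple bond between C3 and C4, and C4 bears a hydrogen. On the right-hand side of each reaction stands one molecule, a ring of five atoms running C3, C4, C5, N1, N8 and back to C3. The right-hand side has two bonds that the left-hand side lacks: C5-C4 forms, and N8-C3 forms. No bond of the left-hand side is gone entirely. C5-N1 drops to a single bond. C4-C3, triple on the left-hand side, stands as a double bond in the ring. The formal charges on N1 and N8 are gone. The one changed group is the substituent on C3: a methyl group in the methyl member, a methoxy group, attached through its oxygen, in the methoxy member. On the left-hand side it stands on the alkyne carbon C3, and on the right-hand side on ring atom C3, now bonded to N8. On both sides, then, it sits directly on an atom whose bonds change.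

Either member's reaction energy is a difference between the separate, relaxed molecules of the two sides: right-hand side less left-hand side; lower means further towards the negative; at 1.0 kcal/mol or less apart, two reaction energies are too close to call; the same structures, optimised at B3LYP-D3(BJ)/def2-SVP, are used for both kinds of energy, and the harmonic frequencies come from that level; what is compared throughout is the reaction energy at B3LYP-D3(BJ)/def2-SVP in the gas phase; free energy is meant at 298.15 K, with each molecule as an ideal gas at 1 atm; both reactions join two molecules into one; the entropy lost with the free motion of two molecules enters only the free energy, with a plus sign.

The reaction energies in electronic energy are -57.2 kcal/mol (the methyl member) and -67.3 kcal/mol (the methoxy member); the difference comes to 10.1 kcal/mol, and the lower value belongs to the methoxy member.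

In free energy the reaction energy of the methyl member is -40.0 kcal/mol and that of the methoxy member -49.0 kcal/mol; the difference comes to 9.0 kcal/mol, and the lower value belongs to the methoxy member.

The difference, the methoxy member's reaction energy less the methyl member's, is what a formal exchange would cost or give: the methoxy member's reaction forwards together with the methyl member's backwards.

The methyl member's reaction energy shifts by +17.2 kcal/mol between electronic energy and free energy; the methoxy member's shifts by +18.3 kcal/mol; with its sign, the difference is -10.1 kcal/mol before and -9.0 kcal/mol after the change, 1.1 kcal/mol apart.

The count for this class covers 329 pairs built from 315 reactions: a reaction energy shifts by 17.5 kcal/mol in the median, a difference by 0.5 kcal/mol (sizes only); eight in ten differences change by 1.3 kcal/mol at most; ranking is possible in electronic energy for 261 pairs: in free energy the ranking comes out the same in 231, opposite in none, too close to call in 30; that count includes this pair.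

Given a further pair from this class, no correction is applied: the difference in electronic energy is taken over in free energy, and eight times out of ten that misses by 1.3 kcal/mol or less; the ranking is kept in 231 of 261 ranked pairs; for a single reaction energy the median shift is 17.5 kcal/mol, two times the difference's 0.5 kcal/mol or more; whether the harmonic treatment is right in itself, these counts do not say.

For this pair the rule is off by 1.1 kcal/mol, a miss within the 1.3 kcal/mol that covers eight pairs in ten; and the methoxy member keeps the lower reaction energy from electronic energy to free energy.

How often such an estimate holds was counted on some computed cases of the class; for further cases it may hold less often.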